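Two bonds have to be made in `Br[C:2]([CH:3]=[CH2:9])=[CH2:5].Clc1ccccc1[CH:4]=[O:6]>>Clc1ccccc1[C@H:4]1[CH2:9][CH:3]=[C:2](Br)[CH2:5][O:6]1`: C9-C4 and C5-O6. Nothing has to be broken outright, yet the drawn bonds around them change. C9-C3 and C2-C5 each drop to a single bond, C4-O6 drops to a single bond, and C3-C2 rises to a double bond. C5 and C9 are the methylene ends of the brominated diene; C4 and O6 are the carbonyl carbon and oxygen of the aldehyde. Read around the product ring, the six atoms are O6, C5, C2, C3, C9 and C4, with bromine on C2 and the chlorinated benzene ring on C4.

The step drawn here, read from left to right, is a hetero-Diels-Alder reaction of a diene with a heterodienophile.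

The saddle point of this step was located at B3LYP-D3(BJ)/def2-SVP, and there the reacting atoms form a ring of six atoms in an endo arrangement. The minima on both sides were optimised at that same level, and every other level discussed is a single point on those geometries. How high does the saddle point stand, and how far does that number differ from level to level? How much energy separates the two ends of the step? The discussion stays with this one saddle point and offers no ranking of the levels.

For the numbers that come, unless something else is named, an energy here is an electronic energy at B3LYP-D3(BJ)/def2-SVP in the gas phase and a barrier is counted from the separated molecules. The shifts from the geometry's own level are the place to begin. For the first of the three single points, set against B3LYP-D3(BJ)/def2-SVP, PBE0-D3(BJ)/def2-TZVP//B3LYP-D3(BJ)/def2-SVP moves the barrier, counted from the separated molecules, by 0.9 kcal/mol: the two values count as about the same; both barriers are in electronic energy in the gas phase. Turning to the second, set against B3LYP-D3(BJ)/def2-SVP, ωB97M-V/def2-TZVP//B3LYP-D3(BJ)/def2-SVP raises the barrier, counted from the separated molecules, by 5.7 kcal/mol; both barriers are in electronic energy in the gas phase. With the third in view, set against B3LYP-D3(BJ)/def2-SVP, ωB97X-D/def2-TZVP//B3LYP-D3(BJ)/def2-SVP raises the barrier, counted from the separated molecules, by 7.2 kcal/mol; both barriers are in electronic energy in the gas phase.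

The barriers themselves can now stand in their own right: one set of structures, the saddle point and the minima on both sides as optimised at B3LYP-D3(BJ)/def2-SVP, gives a barrier in electronic energy above the separated molecules in the gas phase of 18.2 kcal/mol at B3LYP-D3(BJ)/def2-SVP, 19.1 kcal/mol at PBE0-D3(BJ)/def2-TZVP, 23.9 kcal/mol at ωB97M-V/def2-TZVP and 25.4 kcal/mol at ωB97X-D/def2-TZVP.

The other end of the path remains. The step from the reactants to the product has a reaction energy that comes to -26.0 kcal/mol in electronic energy between the separate, relaxed molecules of the two sides at B3LYP-D3(BJ)/def2-SVP in the gas phase. Beside it stands a reaction energy that comes to -30.0 kcal/mol in electronic energy between the separate, relaxed molecules of the two sides at PBE0-D3(BJ)/def2-TZVP//B3LYP-D3(BJ)/def2-SVP in the gas phase. Next comes a reaction energy that comes to -27.6 kcal/mol in electronic energy between the separate, relaxed molecules of the two sides at ωB97M-V/def2-TZVP//B3LYP-D3(BJ)/def2-SVP in the gas phase. The series closes with a reaction energy that comes to -26.1 kcal/mol in electronic energy between the separate, relaxed molecules of the two sides at ωB97X-D/def2-TZVP//B3LYP-D3(BJ)/def2-SVP in the gas phase.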